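Look at the groups as drawn, and let the ethyl member stand for all four: `CC[C:6]#[N+:8][O-:4].CO[C:5]#[C:1]C>>CC[c:6]1[n:8][o:4][c:5](OC)[c:1]1C`. The nitrile oxide, `CC[C:6]#[N+:8][O-:4]`, has its ethyl group on C6. C6 is triply bonded to N8, N8 carries the formal positive charge, and O4 on N8 carries the formal negative charge. The alkyne, `C[C:1]#[C:5]OC`, has a methoxy group on C5 and a methyl group on C1. So each of the three reacting carbons bears a substituent, and you should keep all three in view.

What has to happen? Two bonds form: C6-C1 and O4-C5. The product, `CC[c:6]1[n:8][o:4][c:5](OC)[c:1]1C`, has a five-membered ring made of C1, C5, O4, N8 and C6. The methoxy group stays on C5, the methyl group stays on C1, and the ethyl group stays on C6. At the transition state of every member, the reacting atoms form a ring of five atoms.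

What differs from member to member? Only the group on C6, and C6 is itself a reacting atom. The alkyne is the same throughout. Here are the other three nitrile oxides: `CC(C)C#[N+][O-]` for the isopropyl member, `[O-][N+]#Cc1cccc(F)c1` for the 3-fluorophenyl member and `N#Cc1cccc(C#[N+][O-])c1` for the 3-cyanophenyl member.

You can sort the four into two pairs. In the ethyl and isopropyl members, a saturated carbon is joined to C6. That carbon is a methylene carbon in the ethyl group, and in the isopropyl group it is a branch point bearing two methyl groups. In the 3-fluorophenyl and 3-cyanophenyl members, a carbon of a benzene ring is joined to C6. The fluorine or the cyano group stands meta to that ring carbon.

Now, what might you guess from these drawings alone? A forecaster tried exactly that, with no numbers in hand. The forecaster reasoned that the methoxy group would donate its lone pair into the triple bond and leave the alkyne strongly electron-rich. It reasoned that the main orbital interaction would run from the filled alkyne orbital into the empty orbital of the dipole. The forecaster expected that anything lowering this empty orbital would speed the reaction. An aryl ring conjugated to C6 should do this by itself, and an electron-withdrawing substituent on the ring should do it further. The forecaster judged that the meta cyano group would be a much stronger acceptor than the fluorine. The 3-cyanophenyl member should therefore have the lowest barrier, with the 3-fluorophenyl member next. The two alkyl groups were thought to be donors without conjugation, and both of their members should sit above the aryl cases. The forecaster expected the isopropyl member to have the highest barrier of all, because its branch would get in the way of the forming bond to C1 and of the neighbouring methyl group.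

Time to open the calculation, and you need its convention in front of you: unless something else is named, barriers are counted from the separated molecules and given in electronic energy, in the gas phase, at ωB97M-V/def2-TZVP//B3LYP-D3(BJ)/def2-SVP.

The blind forecast that the barriers would rise in the order the 3-cyanophenyl member, the 3-fluorophenyl member, the ethyl member and the isopropyl member stays open: the calculation does not settle it: in rising order of the barrier in electronic energy above the separated molecules at ωB97M-V/def2-TZVP//B3LYP-D3(BJ)/def2-SVP in the gas phase: the 3-cyanophenyl member, 15.2 kcal/mol, and the 3-fluorophenyl member, 15.3 kcal/mol, and the isopropyl member, 15.4 kcal/mol, and the ethyl member, 15.8 kcal/mol, about the same.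

How wide is the spread? Across the four barriers stands a range of 0.6 kcal/mol between the lowest and the highest value of the barrier in electronic energy above the separated molecules at ωB97M-V/def2-TZVP//B3LYP-D3(BJ)/def2-SVP in the gas phase in the series.

Which other quantity changes from member to member? Start with the reaction energy, the one number here that compares the two ends of the path.

In rising order of the reaction energy in electronic energy between the separate, relaxed molecules of the two sides at ωB97M-V/def2-TZVP//B3LYP-D3(BJ)/def2-SVP in the gas phase: the 3-cyanophenyl member, -94.9 kcal/mol; the 3-fluorophenyl member, -93.5 kcal/mol, and the ethyl member, -92.9 kcal/mol, and the isopropyl member, -92.9 kcal/mol, about the same.

Put that beside the barriers, and then turn to the geometry of the transition state. Which distance should you look at? Take the forming bond at the oxygen end.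

In rising order of the length of O4-C5 at the transition state: the 3-fluorophenyl member, 2.50 Å, and the isopropyl member, 2.51 Å, and the ethyl member, 2.52 Å, about the same; the 3-cyanophenyl member, 2.59 Å.

And the forming bond at the carbon end? In the alkyl pair you meet C6-C1 measuring 2.23 Å at the transition state of the ethyl member and C6-C1 measuring 2.24 Å at the transition state of the isopropyl member. In the aryl pair you meet C6-C1 measuring 2.23 Å at the transition state of the 3-fluorophenyl member and C6-C1 measuring 2.20 Å at the transition state of the 3-cyanophenyl member.

Distances are one measure, and bond orders are another. How far has each bond come at the saddle point? You need a definition for that question.

By bond order is meant the Wiberg bond order in the IAO basis, at B3LYP-D3(BJ)/def2-SVP.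

The transition state is early in all four members. Start with the member that carries the cyano group: C6-C1 stands at 22% of its change in bond order at the transition state of the 3-cyanophenyl member, and O4-C5 stands at 12% of its change in bond order. Now set the averages of the four side by side. On average the two forming bonds stand at 17% of their change in bond order at the transition state of the ethyl member, and on average the two forming bonds stand at 17% of their change in bond order at the transition state of the isopropyl member. On average the two forming bonds stand at 17% of their change in bond order at the transition state of the 3-fluorophenyl member, and on average the two forming bonds stand at 17% of their change in bond order at the transition state of the 3-cyanophenyl member.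

One quantity remains: how evenly do the two forming bonds change? For the alkyl pair the calculation has a synchronicity of 0.76 at the transition state of the ethyl member and a synchronicity of 0.77 at the transition state of the isopropyl member. For the aryl pair it has a synchronicity of 0.77 at the transition state of the 3-fluorophenyl member and a synchronicity of 0.71 at the transition state of the 3-cyanophenyl member.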